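On seeing the structures, the forecaster thought first of a highly reactive dipole. The step is drawn as `CC[C:7]#[N+:1][CH2-:3].COC[C:9]#[CH:5]>>CC[C:7]1=[N:1][CH2:3][C:9](COC)=[CH:5]1`. As drawn, from left to right, this step is a 1,3-dipolar cycloaddition of a nitrile ylide to an alkyne. Partner A is `[CH2-:3][N+:1]#[C:7]CC`, which bears N1, C3 and C7, and partner B is `[CH:5]#[C:9]COC`, which bears C5 and C9. In partner A, N1 stands between C3, the methylene end, and C7, which carries the ethyl group. In partner B, C9 bears the methoxymethyl group and C5 carries only hydrogen. Two new bonds form, C7-C5 and C3-C9. The product holds a five-membered ring. In that ring N1 is doubly bonded to C7, C9 is doubly bonded to C5, and C3 is a methylene group between N1 and C9.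

The forecaster reasoned that the ethyl group would push the occupied frontier orbital of the dipole higher still. It judged the alkyne to be essentially unactivated. The forecaster expected donation from the ylide carbon into the alkyne to dominate the interaction. The dipole would have to bend from its near-linear form to reach the cyclic geometry. The forecaster concluded that the barrier would stay low. It pictured an alkyne only slightly bent at the saddle point and expected an early transition state. The forecaster assumed that C3 would engage first because it would carry the largest orbital coefficient. C3-C9 should therefore be the shorter forming bond, even at the substituted carbon, and C7-C5 should be the longer one.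

Energies are given in electronic energy at ωB97M-V/def2-TZVP//B3LYP-D3(BJ)/def2-SVP in the gas phase and a barrier is counted from the separated molecules, unless something else is named. Charges are IAO charges and bond orders are Wiberg bond orders in the IAO basis, at B3LYP-D3(BJ)/def2-SVP. The frontier orbitals of the dipole lie at the HOMO of partner A at -5.3 eV at B3LYP-D3(BJ)/def2-SVP and the LUMO of partner A at -0.1 eV at B3LYP-D3(BJ)/def2-SVP. Those of the alkyne lie at the HOMO of partner B at -7.4 eV at B3LYP-D3(BJ)/def2-SVP and the LUMO of partner B at 0.6 eV at B3LYP-D3(BJ)/def2-SVP. The gap from the HOMO of partner A to the LUMO of partner B at B3LYP-D3(BJ)/def2-SVP, 5.9 eV, is smaller than the gap from the HOMO of partner B to the LUMO of partner A at B3LYP-D3(BJ)/def2-SVP, 7.3 eV. Charge moves between the two molecules on the way to the saddle point: partner A has given up 0.12 e of charge at the transition state, and partner B has taken up 0.12 e of charge at the transition state. As for the cost of distorting the partners, the electronic distortion energy of partner B at B3LYP-D3(BJ)/def2-SVP in the gas phase, 5.4 kcal/mol, is smaller than that of partner A, 8.5 kcal/mol. The 8.5 kcal/mol of electronic energy to distort partner A, the 5.4 kcal/mol of electronic energy to distort partner B and the electronic interaction energy of -10.2 kcal/mol between them add up to the barrier of 3.7 kcal/mol in electronic energy above the separated molecules at B3LYP-D3(BJ)/def2-SVP in the gas phase. For the climb itself the calculation gives a barrier of 6.3 kcal/mol at ωB97M-V/def2-TZVP//B3LYP-D3(BJ)/def2-SVP in the gas phase, in electronic energy, above the separated molecules. The blind forecast of 7.5 kcal/mol for the barrier in electronic energy above the separated molecules at ωB97M-V/def2-TZVP//B3LYP-D3(BJ)/def2-SVP in the gas phase was 1.2 kcal/mol too high, which counts as a hit. For the whole step, from the separate molecules to the ring, the calculation gives a reaction energy of -97.7 kcal/mol at ωB97M-V/def2-TZVP//B3LYP-D3(BJ)/def2-SVP in the gas phase, in electronic energy, between the separate, relaxed molecules of the two sides.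

The geometry of the saddle point comes next. The optimised structure has a C7-C5 distance of 2.43 Å at the transition state. The forecast of 2.50 Å for C7-C5 was 0.07 Å too long, which counts as a hit. The second new bond comes in at a C3-C9 distance of 2.58 Å. The forecast of 2.30 Å for C3-C9 was 0.28 Å too short. The guess that C3-C9 would be the shorter of the two forming bonds does not hold. In the ring itself the same two contacts appear as a C7-C5 distance of 1.48 Å at the product end of the path and a C3-C9 distance of 1.51 Å. The bond orders at the saddle point tell how far each contact has come: the bond order of C7-C5 at the transition state, 0.21, and that of C3-C9, 0.18, are about the same. C7-C5 stands at 18% of its change in bond order at the transition state, and C3-C9 stands at 17% of its change in bond order. Within the two partners the calculation has C5-C9 with a bond order of 2.65 and C3-N1 with a bond order of 1.46. On average the two forming bonds stand at 18% of their change in bond order. The blind forecast that the transition state would be early holds: the saddle point is early.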